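`C[C:5](=[CH2:6])[CH-:2][N+:4](c1c(F)c(F)c(F)c(F)c1F)=[CH2:7]>>C[C:5]1=[CH:2][N:4](c2c(F)c(F)c(F)c(F)c2F)[CH2:7][CH2:6]1`

`C[C:5](=[CH2:6])[CH-:2][N+:4](c1ccc(C#N)cc1)=[CH2:7]>>C[C:5]1=[CH:2][N:4](c2ccc(C#N)cc2)[CH2:7][CH2:6]1`

One class holds both reactions shown: taken from left to right as drawn, either one is a 1,5-electrocyclisation of a C-vinyl azomethine ylide.

Both reactions share one reacting frame: the chain C6, C5, C2, N4, C7, with a methyl group on C5. On the left-hand side of the pentafluorophenyl member and of the 4-cyanophenyl member stands an open-chain ylide. Its C2 is a carbanionic carbon with a formal negative charge, its N4 carries a formal positive charge, and C6 and C7 are the two methylene ends of the chain. On the right-hand side of each stands a neutral five-membered ring made up of C5, C2, N4, C7 and C6, with no formal charge on any atom. The right-hand side has one bond that the left-hand side lacks: C7-C6 forms and closes the ring. C2-C5 rises to a double bond. The two double bonds of the left-hand side are gone: N4-C7 drops to a single bond, and C5-C6 drops to a single bond.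

The one group that is changed is the aryl group on N4: pentafluorophenyl in the pentafluorophenyl member, 4-cyanophenyl in the 4-cyanophenyl member. On both sides of each reaction it sits directly on N4, an atom whose bond to C7 changes. In the pentafluorophenyl group, fluorine stands on all five ring carbons other than the one bonded to N4. In the 4-cyanophenyl group, the cyano group stands on the ring carbon opposite the one bonded to N4.

Neither the kind of energy nor the level changes: each number is an electronic reaction energy at B3LYP-D3(BJ)/def2-SVP; two reaction energies within 1.0 kcal/mol of each other are too close to call; otherwise the more negative one is named as the lower; one definition serves both members: right-hand side less left-hand side, taken between the reactant and the product, each at its lowest located minimum; in the solvent model no structure is relaxed again: reactants and products stand as optimised in the gas phase. For the reaction energy in the gas phase the calculation returns -48.2 kcal/mol for the pentafluorophenyl member and -49.7 kcal/mol for the 4-cyanophenyl member; the 4-cyanophenyl member's reaction energy is the lower of the two, by 1.5 kcal/mol. In a conductor-like polarizable continuum model of toluene the pentafluorophenyl member shows a reaction energy of -47.4 kcal/mol, the 4-cyanophenyl member one of -50.1 kcal/mol; the 4-cyanophenyl member's reaction energy is the lower of the two, by 2.7 kcal/mol. The difference, the 4-cyanophenyl member's reaction energy less the pentafluorophenyl member's, is what a formal exchange would cost or give: the 4-cyanophenyl member's reaction forwards together with the pentafluorophenyl member's backwards. On going from the gas phase to the conductor-like model of toluene the reaction energy of the pentafluorophenyl member shifts by +0.8 kcal/mol, the one of the 4-cyanophenyl member by -0.4 kcal/mol; the difference reads -1.5 kcal/mol in the gas phase and -2.7 kcal/mol in the conductor-like model of toluene and so changes by 1.2 kcal/mol. In this class, where 122 pairs of 78 reactions are counted, this change of medium shifts a reaction energy by 0.9 kcal/mol and the difference within a pair by 0.4 kcal/mol, median sizes; in eight pairs out of ten the difference changes by at most 0.7 kcal/mol; of 107 pairs with a lower member in the gas phase, that member is still the lower in the conductor-like model of toluene in 100, the other one in none, and the call is too close in 7; this pair was itself counted. For one more pair from the class, the difference in the conductor-like model of toluene can be put equal to the one in the gas phase, a rule that is off by 0.7 kcal/mol or less eight times out of ten; the ranking is kept in 100 of 107 ranked pairs; for a single reaction energy the median shift is 0.9 kcal/mol, two times the difference's 0.4 kcal/mol or more; agreement between the two settings is counted; the accuracy of the continuum model is a separate matter. This pair: a change of 1.2 kcal/mol in the difference, outside the 0.7 kcal/mol that covers eight pairs in ten; the 4-cyanophenyl member stays the lower member, in the gas phase and in the conductor-like model of toluene.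

How often such an estimate holds was counted on some computed cases of the class; for further cases it may hold less often.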